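`CC1(C)C[C@H:8]2[N:7]=[N:6][C@:5]1(C)[N:4]=[N:9]2>>CC1(C)C[CH:8]=[N:7][N:6]=[C:5]1C.[N:9]#[N:4]`

`CC(=O)N(C)[C@]1(C)C[C@@H:8]2[N:7]=[N:6][C@@:5]1(C)[N:4]=[N:9]2>>CC(=O)N(C)[C@]1(C)C[CH:8]=[N:7][N:6]=[C:5]1C.[N:9]#[N:4]`

The pair shown is made of two reactions of a single class: each time, from left to right as drawn, a retro-Diels-Alder loss of dinitrogen from the bridged adduct of an azine and an alkene or allene.

The methyl member and the acetyl(methyl)amino member share one reacting core. The left-hand side of each is a single bicyclic molecule with two bridgehead carbons, C5 and C8, joined by three two-atom bridges: the azo unit N7-N6, the azo unit N4-N9, and a two-carbon chain. C5 bears a methyl group and C8 a hydrogen. The right-hand side of each is two molecules: dinitrogen, made of N4 and N9, and a six-membered ring that holds C5, N6, N7, C8 and the two-carbon chain. Two bonds break in both reactions: C5-N4 and N9-C8. No bond forms between atoms that are unbonded on the left-hand side. C5-N6 rises to a double bond, and C8-N7 rises to a double bond. N4-N9 rises to a triple bond, and N7-N6 drops to a single bond.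

The one changed group stands on the chain carbon bonded to C5; the other chain carbon is a methylene bonded to C8. In the methyl member, the substituted chain carbon carries two methyl groups. In the acetyl(methyl)amino member, an acetyl(methyl)amino group, attached through its nitrogen, takes the place of one of them. On both sides of the reaction, the group therefore sits next to C5, on a carbon outside the list of atoms whose bonds change, and one methylene separates that carbon from C8.

Two reaction energies within 1.0 kcal/mol of each other are too close to call; otherwise the more negative one is named as the lower; the four numbers rest on the structures optimised at B3LYP-D3(BJ)/def2-SVP; what is compared throughout is the electronic reaction energy in the gas phase; for both members the reaction energy is taken between the separate, relaxed molecules of the two sides, right-hand side less left-hand side.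

At B3LYP/def2-SVP, -38.1 kcal/mol is computed as the reaction energy of the methyl member, -42.4 kcal/mol as that of the acetyl(methyl)amino member: the acetyl(methyl)amino member is lower in reaction energy by 4.3 kcal/mol.

Taken at B3LYP-D3(BJ)/def2-SVP, the reaction energy is -32.6 kcal/mol in the methyl member's case and -37.0 kcal/mol in the acetyl(methyl)amino member's: the acetyl(methyl)amino member is lower in reaction energy by 4.4 kcal/mol.

The difference, the acetyl(methyl)amino member's reaction energy less the methyl member's, is what a formal exchange would cost or give: the acetyl(methyl)amino member's reaction forwards together with the methyl member's backwards.

Between B3LYP/def2-SVP and B3LYP-D3(BJ)/def2-SVP the shifts in reaction energy are +5.5 kcal/mol for the methyl member, +5.4 kcal/mol for the acetyl(methyl)amino member; with its sign, the difference is -4.3 kcal/mol before and -4.4 kcal/mol after the change, 0.1 kcal/mol apart.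

The count for this class covers 416 pairs built from 385 reactions: the median sizes are 5.3 kcal/mol for the shift of a reaction energy and 0.3 kcal/mol for the change of a difference; in eight pairs out of ten the change stays at 0.6 kcal/mol or less; of 199 pairs with a lower member at B3LYP/def2-SVP, that member is still the lower at B3LYP-D3(BJ)/def2-SVP in 170, the other one in none, and the call is too close in 29; this pair is one of the pairs counted for the class.

For a pair of the class that was not counted, no correction is applied: the difference at B3LYP/def2-SVP is taken over at B3LYP-D3(BJ)/def2-SVP, and eight times out of ten that misses by 0.6 kcal/mol or less; the ranking is kept in 170 of 199 ranked pairs; a difference changes by 0.3 kcal/mol in the median, a reaction energy on its own shifts by 5.3 kcal/mol: at least twice as much; the 0.6 kcal/mol reflects how the differences scatter, not how accurate either level is.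

In this pair the difference changes by 0.1 kcal/mol, within the rule's 0.6 kcal/mol; and the acetyl(methyl)amino member keeps the lower reaction energy from B3LYP/def2-SVP to B3LYP-D3(BJ)/def2-SVP.

How often such an estimate holds was counted on some computed cases of the class; for further cases it may hold less often.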